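`C[C:5](=[O:2])/[CH:8]=[CH:3]\[O:6][CH:9]=O>>C/[C:5]([O:2][CH:9]=O)=[CH:8]/[CH:3]=[O:6]`

`C[C:5](=[O:2])/[CH:8]=[CH:3]\[O:6][C:9](=O)c1ccccn1>>C/[C:5]([O:2][C:9](=O)c1ccccn1)=[CH:8]/[CH:3]=[O:6]`

Each of the two reactions drawn here, read from left to right, is a 1,5-shift of an acyl group between the two oxygens of an enol ester of a 1,3-dicarbonyl compound.

The two structures differ in one group, the one on C9: the hydrogen member carries a hydrogen atom there, and the 2-pyridyl member carries a pyridine ring, bound through the ring carbon next to the ring nitrogen. C9 is itself a reacting atom: it is the carbon that exchanges one oxygen for the other, and the changed group stands directly on it. In both reactants a methyl group is bound to the carbonyl carbon C5, whose oxygen is O2. C5 is joined to C8, C8 is double-bonded to C3, and C3 bears the enol oxygen O6, which carries the acyl carbon C9. In both reactions O2-C9 forms and O6-C9 breaks. In the same step C5-C8 rises to a double bond, C3-O6 rises to a double bond, O2-C5 drops to a single bond and C8-C3 drops to a single bond. Each product is again an enol ester, now joined through O2 to the carbon that bears the methyl group, while C3 and O6 make up an aldehyde. The hydrogen member gives a formate, and the 2-pyridyl member gives an ester whose carbon C9 still bears the pyridine ring.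

All barriers here come from one level, B3LYP-D3(BJ)/def2-SVP, in the gas phase; a barrier means, for both members, the height above the reactant at its lowest located minimum; no structure is optimised anew for the other kind of energy: geometries and harmonic frequencies are those of B3LYP-D3(BJ)/def2-SVP; which barrier is the lower is said only for gaps over 1.0 kcal/mol; a free energy here means 298.15 K and an ideal gas at 1 atm for every molecule.

The barriers in electronic energy are 14.5 kcal/mol for the hydrogen member and 18.1 kcal/mol for the 2-pyridyl member: the two lie 3.6 kcal/mol apart, and the hydrogen member has the lower barrier.

For the hydrogen member the barrier in free energy is 15.0 kcal/mol, for the 2-pyridyl member it is 18.1 kcal/mol: the two lie 3.1 kcal/mol apart, and the hydrogen member has the lower barrier.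

The hydrogen member's barrier moves by +0.5 kcal/mol from electronic energy to free energy, the 2-pyridyl member's by 0.0 kcal/mol: the gap (the 2-pyridyl member's barrier less the hydrogen member's) goes from +3.6 kcal/mol to +3.1 kcal/mol and so moves by 0.5 kcal/mol.

With 311 pairs of 235 reactions of this class counted, the same change of the kind of energy moves a barrier by 0.6 kcal/mol in the median and a pair's gap by 0.4 kcal/mol, sizes without sign; eight of ten gaps move by 0.7 kcal/mol or less; among the 175 pairs with a called gap in electronic energy the order is the same in free energy for 148, the other way round for none and too close to call for 27; this pair is among those counted.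

Turning to a further pair of the class, take the gap in electronic energy as the estimate of the gap in free energy, usually to within 0.7 kcal/mol; against a gap's 0.4 kcal/mol, a barrier's own median move is 0.6 kcal/mol: more, but not twice as much; the 0.7 kcal/mol comes from the spread of the gaps' moves and holds nothing of the error of the harmonic treatment.

The gap of this pair moves by 0.5 kcal/mol, which lies within the 0.7 kcal/mol of eight in ten; the order of the two holds, with the hydrogen member the lower in electronic energy as in free energy.

How often such an estimate holds was counted on some computed cases of the class; for further cases it may hold less often.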